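`C/[CH:9]=[C:7](/C)N.C[CH2:4][CH:1]=O`

The ring in which the bonds change has four atoms at the saddle point, C1, C4, C7 and C9, two from each molecule of the reaction `C/[CH:9]=[C:7](/C)N.C[CH2:4][CH:1]=O>>C[CH:9]([C:7](C)(N)[CH:1]=O)[CH2:4]C`. In this step, as in every member of its class, two carbon-carbon bonds form, a carbon-carbon bond breaks and a carbon-carbon double bond becomes a single bond; the members are steps that start from two molecules, all from a public data set and recomputed here. For the class it counts which bonds change and which of them share an atom, nothing else in the molecules; no member has more than 10 non-hydrogen atoms.

One reactant is an enamine, `C/[CH:9]=[C:7](/C)N`, a chain of four carbon atoms with its double bond between C9 and C7. C7 bears a methyl group and a primary amino group, and C9 bears a methyl group and one hydrogen. The other reactant is the aldehyde propanal, `C[CH2:4][CH:1]=O`. Its carbonyl carbon C1 bears the oxygen and one hydrogen and is bonded to the methylene carbon C4, which bears a methyl group and two hydrogens. C4-C1, the bond that joins the carbonyl carbon to its methylene neighbour, breaks. C1-C7 forms between the carbonyl carbon and the carbon of the enamine that holds the amino group. C4-C9 forms between the methylene carbon and the remaining carbon of the enamine double bond. C7-C9 drops to a single bond. In the product, `C[CH2:4][CH:9](C)[C:7](C)(N)[CH:1]=O`, C7 bears a formyl group beside its methyl and amino groups, and C9 bears an ethyl group beside its methyl group and hydrogen.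

In this class two molecules meet at the saddle point; level, geometries and harmonic frequencies: B3LYP-D3(BJ)/def2-SVP; ideal gases, 298.15 K, 1 atm each; barriers count from the separated molecules. To reach a free energy of activation the electronic barrier is corrected for zero-point energy, for thermal enthalpy and, through minus the temperature times its change, for entropy. +14.9 kcal/mol: that is the correction of this step, whose barrier is 63.4 kcal/mol in electronic energy and 78.3 kcal/mol in free energy. +14.8 kcal/mol is the entropy term by itself: where two molecules moved and turned freely, one unit does so at the saddle point, and the rest has become vibration. Four in five of 186 counted steps of the class show a correction from +12.2 kcal/mol to +15.2 kcal/mol, median +13.8 kcal/mol; this step's correction lies inside that range. With 13.8 kcal/mol added, the electronic barrier met the barrier in free energy within 1.6 kcal/mol in at least four of five counted steps; the same serves for a further step of the class. Here: 63.4 kcal/mol plus 13.8 kcal/mol makes 77.2 kcal/mol, against 78.3 kcal/mol computed: 1.1 kcal/mol apart, inside the margin.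

How often such an estimate holds was counted on some computed cases of the class; for further cases it may hold less often.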